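Made and broken in `C[C@H:6]1[C@@H](C#N)[N:8]1[CH3:9]>>C[C:6]1=[N+:8]([CH2-:9])[C@@H]1C#N.[H][H]`: H6-H9 forms, while C9-H9 and C6-H6 break. The class of this step gathers steps that start from one molecule, drawn from two public data sets and recomputed at one level, in each of which, as here, a hydrogen-hydrogen bond forms, two carbon-hydrogen bonds break and a carbon-nitrogen single bond becomes a double bond. The class takes in which changing bonds share an atom and leaves out all else in a structure; in size the members go up to 7 non-hydrogen atoms.

The reactant is one uncharged molecule, an aziridine: a three-membered ring of C6, N8 and a third carbon. C6 carries a methyl group and H6. The third ring carbon carries the cyano group and one hydrogen. N8 has three single bonds, two in the ring and one to C9, and C9 is a methyl carbon with three hydrogens, H9 among them. Note for later: H6 sits on a ring carbon and H9 on a carbon outside the ring, and both of those carbons are bonded to N8. The new H6-H9 bond therefore joins hydrogens from two neighbours of one nitrogen. Two molecules come out of the step. One is dihydrogen, made of H6 and H9. The other has a double bond from C6 to N8 inside the ring, a positive charge on N8, and a negative charge on C9, which bears two hydrogens; C6 bears none.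

Both barriers count from the minimum at the reactant end of the path, at B3LYP-D3(BJ)/def2-SVP in the gas phase, with geometries and harmonic frequencies of that level; in this class one molecule passes through the saddle point. The energy that vibrations keep at absolute zero, the zero-point energy, differs between starting point and saddle point: that difference is added to the electronic barrier. This step's barrier: 82.1 kcal/mol in electronic energy, 76.0 kcal/mol with zero-point energy; the correction is -6.1 kcal/mol. Over 40 counted steps of the class: a median correction of -6.0 kcal/mol, -6.4 kcal/mol to -5.3 kcal/mol for four in five; this step's correction lies inside that range. To estimate a further step of this class, take 6.0 kcal/mol off its electronic barrier and expect to be within 0.7 kcal/mol, as for at least four in five counted steps. What the median correction gives here, 76.1 kcal/mol, misses the computed 76.0 kcal/mol by 0.1 kcal/mol: inside the margin. On the same geometries the more reliable ωB97M-V/def2-TZVP gives this step an electronic barrier of 91.3 kcal/mol.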